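In `Br[C:7]([CH:9]=[CH2:2])=[CH2:8].C/[N:6]=[CH:1]/c1cc(F)cc(F)c1>>C[N:6]1[CH2:8][C:7](Br)=[CH:9][CH2:2][C@H:1]1c1cc(F)cc(F)c1`, the bromine sits on C7, next to the methylene end C8. C2 is the other methylene end of the diene, joined to C7 through C9. The imine nitrogen N6 carries a methyl group, and the imine carbon C1 carries a hydrogen and a difluorophenyl ring.

As drawn, from left to right, this step is a hetero-Diels-Alder reaction of a diene with a heterodienophile.

Which bonds must change? C2-C1 and C8-N6 form, and the drawn product is a six-membered ring of N6, C8, C7, C9, C2 and C1. C1-N6 drops to a single bond, as do C2-C9 and C7-C8, while C9-C7 rises to a double bond that keeps the bromine on C7. At the saddle point the reacting atoms form a ring of six atoms, and its shape is endo.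

Where do the structures come from? The saddle point and the minima on both sides were optimised at B3LYP-D3(BJ)/def2-SVP, and every other level here is a single point on those structures. How high is the barrier, and how far does its number differ from level to level? What happens to the reaction energy?

Take the shifts from the geometry's own level. Unless something else is named, an energy here is an electronic energy at B3LYP-D3(BJ)/def2-SVP in the gas phase and a barrier is counted from the separated molecules. The basis set alone changes in the opening comparison: from B3LYP-D3(BJ)/def2-SVP to B3LYP-D3(BJ)/def2-TZVP//B3LYP-D3(BJ)/def2-SVP the barrier, counted from the separated molecules, rises by 4.3 kcal/mol; both barriers are in electronic energy in the gas phase. Two levels keep the basis set of the geometry's own level and change the functional. For the one, from B3LYP-D3(BJ)/def2-SVP to PBE0-D3(BJ)/def2-SVP//B3LYP-D3(BJ)/def2-SVP the barrier, counted from the separated molecules, falls by 2.1 kcal/mol; both barriers are in electronic energy in the gas phase. For the other, from B3LYP-D3(BJ)/def2-SVP to ωB97X-D/def2-SVP//B3LYP-D3(BJ)/def2-SVP the barrier, counted from the separated molecules, rises by 3.3 kcal/mol; both barriers are in electronic energy in the gas phase. The two remaining levels differ from the geometry's own in functional and basis set alike. The one with the triple-zeta basis set comes next: from B3LYP-D3(BJ)/def2-SVP to ωB97M-V/def2-TZVP//B3LYP-D3(BJ)/def2-SVP the barrier, counted from the separated molecules, rises by 6.7 kcal/mol; both barriers are in electronic energy in the gas phase. The last of the line has a Pople basis set: from B3LYP-D3(BJ)/def2-SVP to M06-2X/6-31G(d)//B3LYP-D3(BJ)/def2-SVP the barrier, counted from the separated molecules, rises by 3.1 kcal/mol; both barriers are in electronic energy in the gas phase.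

What, then, are the barriers themselves? The geometry's own level gives a barrier of 18.5 kcal/mol in electronic energy above the separated molecules at B3LYP-D3(BJ)/def2-SVP in the gas phase. In the same order of levels, the saddle point stands at a barrier of 22.8 kcal/mol in electronic energy above the separated molecules at B3LYP-D3(BJ)/def2-TZVP//B3LYP-D3(BJ)/def2-SVP in the gas phase. The calculation then has a barrier of 16.4 kcal/mol in electronic energy above the separated molecules at PBE0-D3(BJ)/def2-SVP//B3LYP-D3(BJ)/def2-SVP in the gas phase. Next in line is a barrier of 21.8 kcal/mol in electronic energy above the separated molecules at ωB97X-D/def2-SVP//B3LYP-D3(BJ)/def2-SVP in the gas phase. After it stands a barrier of 25.2 kcal/mol in electronic energy above the separated molecules at ωB97M-V/def2-TZVP//B3LYP-D3(BJ)/def2-SVP in the gas phase. The line closes with a barrier of 21.6 kcal/mol in electronic energy above the separated molecules at M06-2X/6-31G(d)//B3LYP-D3(BJ)/def2-SVP in the gas phase.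

And the two ends of the step, the diene and imine on one side and the ring on the other? The geometry's own level assigns a -31.8 kcal/mol reaction energy in electronic energy between the separate, relaxed molecules of the two sides at B3LYP-D3(BJ)/def2-SVP in the gas phase. The same structures carry a -24.6 kcal/mol reaction energy in electronic energy between the separate, relaxed molecules of the two sides at B3LYP-D3(BJ)/def2-TZVP//B3LYP-D3(BJ)/def2-SVP in the gas phase. Next comes a -41.7 kcal/mol reaction energy in electronic energy between the separate, relaxed molecules of the two sides at PBE0-D3(BJ)/def2-SVP//B3LYP-D3(BJ)/def2-SVP in the gas phase. The following entry is a -40.0 kcal/mol reaction energy in electronic energy between the separate, relaxed molecules of the two sides at ωB97X-D/def2-SVP//B3LYP-D3(BJ)/def2-SVP in the gas phase. Then the calculation has a -33.5 kcal/mol reaction energy in electronic energy between the separate, relaxed molecules of the two sides at ωB97M-V/def2-TZVP//B3LYP-D3(BJ)/def2-SVP in the gas phase. The closing entry is a -37.3 kcal/mol reaction energy in electronic energy between the separate, relaxed molecules of the two sides at M06-2X/6-31G(d)//B3LYP-D3(BJ)/def2-SVP in the gas phase.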